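Exam question: trace the step `COC(=O)c1ccc([C:1]#[N+:3][N-:9][C:6](OC)=[O:4])cc1>>COC(=O)c1ccc(-[c:1]2[o:4][c:6](OC)[n:9][n:3]2)cc1` along its path from the reactant end to the product end, and state where its transition state lies, how high its barrier is and how far the new bond has come on the way.

One bond has to be made, C1-O4, and none has to be broken outright. Every other link between these atoms stays in place. In the reactant `CO[C:6](=[O:4])[N-:9][N+:3]#[C:1]c1ccc(C(=O)OC)cc1`, C1 carries the benzene ring with its ester group and is joined by a triple bond to N3. N3 bears a formal positive charge, and its neighbour N9 bears a formal negative charge. N9 is joined to C6, which carries a methoxy group and a double bond to O4. The product `COC(=O)c1ccc(-[c:1]2[n:3][n:9][c:6](OC)[o:4]2)cc1` has a five-membered ring with two nitrogen atoms and one oxygen atom. In that ring C1 is joined to both O4 and N3, and C6 still carries its methoxy group. Drawn with alternating bonds, the ring shows that N9-C6 gains double-bond character, C6-O4 drops to a single bond, and C1-N3 goes from a triple bond to a double bond. The formal charges on N3 and N9 are gone in the product, and the ester group on the benzene ring stays as it is drawn.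

The step drawn here, read from left to right, is a ring closure of an N-acyl nitrile imine to a 1,3,4-oxadiazole. The ring closes through the carbonyl oxygen of the alkoxycarbonyl group on nitrogen, not through that group's alkoxy oxygen.

Following the step takes energies and bond orders. What follows is electronic energy at B3LYP-D3(BJ)/def2-SVP in the gas phase wherever nothing else is named, with each barrier counted from the minimum at the reactant end of the path. The bond orders are of Wiberg's kind, in the IAO basis and the charges are IAO charges. The path runs in one stage. The atoms to follow are C1 and O4, the two ends of the new bond.

Where does the transition state lie? The transition state lies at 33% of the stretch of the path in which the bonds change. How far has the bond change come at that point? Judged by how far the bond change has come at the transition state, 20% (under 40% early, over 60% late), the transition state is early; the per cent of the stretch says where it lies on the way, which is another measure. How high is the barrier that the step has to pass? The calculation finds a barrier in electronic energy above the minimum at the reactant end of the path at B3LYP-D3(BJ)/def2-SVP in the gas phase that comes to 8.9 kcal/mol. Beside it stands a barrier in electronic energy above the minimum at the reactant end of the path at ωB97M-V/def2-TZVP//B3LYP-D3(BJ)/def2-SVP in the gas phase that comes to 7.1 kcal/mol.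

For C1 and O4, at 51% of the stretch of the path in which the bonds change the electronic energy at B3LYP-D3(BJ)/def2-SVP in the gas phase is 7.5 kcal/mol above the minimum at the reactant end of the path, with C1-O4 at 2.04 Å (bond order 0.40). Where on the stretch is C1-O4 half changed? C1-O4 is half changed at 62% of the stretch of the path in which the bonds change. Staying with C1-O4, at 98% of the stretch of the path in which the bonds change the electronic energy at B3LYP-D3(BJ)/def2-SVP in the gas phase is 16.2 kcal/mol below the minimum at the reactant end of the path, with C1-O4 at 1.46 Å (bond order 0.97).

At 98% of that stretch the path is not yet at its end: the energy there lies 8.3 kcal/mol above the minimum at the product end of the path. The path as a whole carries a reaction energy in electronic energy between the minima at the two ends of the path at B3LYP-D3(BJ)/def2-SVP in the gas phase that comes to -24.5 kcal/mol. With the geometries unchanged, a better level, ωB97M-V/def2-TZVP, gives this step a reaction energy of -33.6 kcal/mol.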